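Question: for the closure of `C[c:1]1[nH][n:9][c:4](N)[c:7]1N` to `C[C:1]12N[N:9]1[C:4](N)=[C:7]2N`, how high is the barrier, how long is C1-N9 at the saddle point, and where on the path does the transition state lie?

The forecaster thought at once of a flat five-membered ring that would have to give up its delocalization to become a cage. The drawn structures show what that means. In the reactant C1 and N9 are both joined to the nitrogen that bears the hydrogen, and they have no bond to each other. In the product C1-N9 forms, which closes a ring of three atoms made of C1, that nitrogen and N9. The new bond is also an edge of a four-membered ring made of C1, N9, C4 and C7. C1 ends with four single bonds and keeps its methyl group, and the one double bond that is left stands between C4 and C7, each of which carries an amino group.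

The forecaster reasoned that every part of this change would cost energy. It thought that the delocalization of the ring would be lost and that two small rings would have to be paid for. In the forecaster's view the two amino groups would help the product less than the reactant, and the methyl group was thought to matter not at all. The forecaster concluded that the barrier should lie near the top of what such ring-to-cage isomerizations cost. Since the product was expected to lie so high, the forecaster inferred that the transition state should look like it. The forecaster pictured a puckered ring with C1 already pyramidal, so the distance between C1 and N9 should by then be close to that of a single bond.

Now the geometry. According to the calculation, the path runs in one stage. The saddle point has C1-N9 at 1.88 Å at the transition state, and the closed cage has C1-N9 at 1.46 Å at the product end of the path. A word on definitions: the bond orders are of Wiberg's kind, in the IAO basis and the charges are IAO charges, at B3LYP-D3(BJ)/def2-SVP. The calculation gives a bond order of 0.48 for C1-N9 at the transition state, and C1-N9 stands at 42% of its change in bond order. Within the four-membered ring it gives a bond order of 1.43 for C4-C7 and a bond order of 1.11 for C4-N9.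

Now the energies, with their convention: unless something else is named, an energy here is an electronic energy at ωB97M-V/def2-TZVP on geometries from B3LYP-D3(BJ)/def2-SVP in the gas phase, and a barrier is counted from the minimum at the reactant end of the path. The calculation gives a barrier of 95.5 kcal/mol in electronic energy above the minimum at the reactant end of the path at ωB97M-V/def2-TZVP//B3LYP-D3(BJ)/def2-SVP in the gas phase. For the whole step it gives a reaction energy of 72.4 kcal/mol in electronic energy between the minima at the two ends of the path at ωB97M-V/def2-TZVP//B3LYP-D3(BJ)/def2-SVP in the gas phase.

The verdicts go item by item. On the distance: the blind forecast of 1.78 Å for C1-N9 at the transition state came out 0.10 Å too short, which counts as a hit. On the place of the saddle point along the path: the blind forecast that the transition state would be late does not hold: the transition state is central. On the height of the climb: the blind forecast of 78.0 kcal/mol for the barrier in electronic energy above the minimum at the reactant end of the path at ωB97M-V/def2-TZVP//B3LYP-D3(BJ)/def2-SVP in the gas phase came out 17.5 kcal/mol too low.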